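How high is the barrier of the step `C/[N:1]=[N+:4](\C)[N-:9]C.FC(F)(F)[C:2]#[CH:3]>>C[N:1]1[N:4](C)[N:9](C)[C:2](C(F)(F)F)=[CH:3]1`, how long are the forming bonds N1-C3 and N9-C2 at its transition state, and where on the path does that transition state stand?

The forecaster reasoned that N1 and N9 would be electronically equivalent because all three nitrogens carry a methyl group. The forecaster concluded that any imbalance between the two new bonds would have to come from the alkyne.

As drawn, from left to right, this step is a 1,3-dipolar cycloaddition of an azimine to an alkyne.

Partner A is `C/[N:1]=[N+:4](\C)[N-:9]C`, which bears N1, N4 and N9, and partner B is `[CH:3]#[C:2]C(F)(F)F`, which bears C2 and C3. In the drawing N4 bears the positive formal charge and N9 the negative one, the trifluoromethyl group stands on C2, and C3 carries the only hydrogen of the alkyne. Two bonds form, N1-C3 and N9-C2, and they close a five-membered ring that holds all three nitrogens and both alkyne carbons. The triple bond C3-C2 ends as a double bond in the ring, and the double bond N1-N4 ends as a single bond.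

The forecaster reasoned that C3 would be the electrophilic carbon. A nucleophile adding at C3 should place developing negative charge on C2 next to the trifluoromethyl group, where that charge should be stabilised. From this the forecaster expected N1-C3 to lead and N9-C2 to lag. Both forming bonds were expected to be long at the saddle point, with N1-C3 the shorter of the pair. The trifluoromethyl group should lower the empty orbital of the alkyne and should favour its interaction with the dipole. Three costs should push the barrier the other way: an alkyne should be a poorer partner than an alkene, the dipole should give up stabilisation on bending, and the free energy should carry the entropic price of bringing two molecules together. The forecaster judged that the transition state would lie central between reactants and product.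

Now to the calculation, where the path has a single stage. The optimised saddle point has N1-C3 measuring 2.07 Å at the transition state; the forecast of 2.18 Å for N1-C3 came out 0.11 Å too long, which counts as a hit. The other new bond shows N9-C2 measuring 2.30 Å, and the forecast of 2.42 Å for N9-C2 came out 0.12 Å too long, which counts as a hit. The finished ring has N1-C3 measuring 1.40 Å at the product end of the path and N9-C2 measuring 1.42 Å.

Bond orders are Wiberg bond orders in the IAO basis and charges are IAO charges, at B3LYP-D3(BJ)/def2-SVP. How far have the bonds come at the saddle point? The two new bonds carry a bond order of 0.35 for N1-C3 at the transition state and a bond order of 0.25 for N9-C2. Among the bonds already present, the calculation has a bond order of 1.30 for N1-N4, a bond order of 2.49 for C3-C2 and a bond order of 1.38 for N4-N9. Measured against the whole path, N1-C3 has made 31% of its change in bond order, and N9-C2 has made 23% of its change in bond order. On average the two forming bonds stand at 27% of their change in bond order, with a synchronicity of 0.86 at the transition state for the pair. The blind forecast that the transition state would be central does not hold: the saddle point is early.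

Charge moves between the molecules as well: partner A has given up 0.16 e of charge at the transition state, and partner B has taken up 0.16 e of charge at the transition state. Atom by atom, the path takes N1 from -0.31 e on N1 at the reactant end of the path to -0.21 e on N1 at the transition state. N9 goes from -0.29 e on N9 at the reactant end of the path to -0.21 e on N9 at the transition state.

Energies come next. What follows is free energy (low modes after Grimme, 1 M) at ωB97M-V/def2-TZVP on geometries from B3LYP-D3(BJ)/def2-SVP in the gas phase wherever nothing else is named, with each barrier counted from the separated molecules. Of the two orbital pairings across the partners, the gap from the HOMO of partner B to the LUMO of partner A at B3LYP-D3(BJ)/def2-SVP, 8.1 eV, is larger than the gap from the HOMO of partner A to the LUMO of partner B at B3LYP-D3(BJ)/def2-SVP, 5.0 eV. Distortion has its price: the electronic distortion energy of partner B at B3LYP-D3(BJ)/def2-SVP in the gas phase, 10.2 kcal/mol, is smaller than that of partner A, 20.7 kcal/mol. Against that price stands an electronic interaction energy of -16.7 kcal/mol between the two distorted partners at the transition state at B3LYP-D3(BJ)/def2-SVP in the gas phase. Over the whole step there is a reaction energy of -44.9 kcal/mol in free energy (low modes after Grimme, 1 M) between the separate, relaxed molecules of the two sides at ωB97M-V/def2-TZVP//B3LYP-D3(BJ)/def2-SVP in the gas phase. The calculation gives a 14.3 kcal/mol barrier in electronic energy above the separated molecules at B3LYP-D3(BJ)/def2-SVP in the gas phase. Across five levels, on the geometries optimised at B3LYP-D3(BJ)/def2-SVP, the saddle point's and those of the minima on both sides, the barrier in free energy (low modes after Grimme, 1 M) above the separated molecules in the gas phase comes to 25.8 kcal/mol at B3LYP-D3(BJ)/def2-SVP, 30.7 kcal/mol at M06-2X/def2-TZVP, 29.0 kcal/mol at ωB97X-D/def2-SVP, 32.5 kcal/mol at ωB97X-D/def2-TZVP and 30.8 kcal/mol at ωB97M-V/def2-TZVP. The blind forecast of 26.0 kcal/mol for the barrier in free energy (low modes after Grimme, 1 M) above the separated molecules at ωB97M-V/def2-TZVP//B3LYP-D3(BJ)/def2-SVP in the gas phase came out 4.8 kcal/mol too low.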